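The drawing `Fc1cc(F)cc([C:6](c2cc(F)cc(F)c2)=[O+:7][O-:8])c1.[OH2:5]>>Fc1cc(F)cc([C:6](c2cc(F)cc(F)c2)([O:7][OH:8])[OH:5])c1` places the reacting atoms in one short chain: C6 carries two phenyl rings, each with two fluorine atoms, and is double-bonded to O7, which bears the formal positive charge and is joined to O8, which bears the formal negative charge. Partner A is `[O-:8][O+:7]=[C:6](c1cc(F)cc(F)c1)c1cc(F)cc(F)c1`, which bears C6, O7 and O8, and partner B is `[OH2:5]`, which bears H5 and O5. The step drawn here, read from left to right, is an addition of the O-H bond of a single water or alcohol molecule across a carbonyl oxide, computed in the gas phase. No fluorine atom stands on a reacting atom, and both rings are bonded directly to C6.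

Reading the two sides against each other, two bonds form, C6-O5 and O8-H5, and one breaks, O5-H5. C6-O7, drawn double on the left, drops to a single bond. Do these changes run in one movement, or does an intermediate lie between the two sides? What does the saddle point look like, and which partner gives electrons?

The path runs in one stage, and along the path O8-H5 and O5-H5 change together. The optimised structure has lengths of 2.03 Å for C6-O5 and 1.38 Å for O8-H5 and 1.11 Å for O5-H5 at the transition state. Around H5, O8-H5 at the transition state, 1.38 Å, is longer than O5-H5, 1.11 Å. The ends of the path supply the reference values, with an O5-H5 distance of 0.98 Å at the reactant end of the path and an O8-H5 distance of 0.98 Å at the product end of the path.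

Bond orders place these geometries on the path. Here the bond orders are of Wiberg's kind, in the IAO basis and the charges are IAO charges, at B3LYP-D3(BJ)/def2-SVP. C6-O5 has covered 33% of the way to its product bond order at the transition state, O8-H5 has covered 32% of the way to its product bond order, and O5-H5 has covered 31% of the way to its product bond order. The three forming and breaking bonds have made 32% of their change in bond order on average, and the saddle point is early.

What moves as the system crosses the saddle point? The calculation finds a single imaginary frequency of 641i cm-1. O8-H5 makes up 61% of the stretching of the three forming and breaking bonds in the imaginary mode, O5-H5 makes up 30% of the stretching of the three forming and breaking bonds in the imaginary mode, and C6-O5 makes up 8% of the stretching of the three forming and breaking bonds in the imaginary mode.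

Which partner gives electrons? Partner B has given up 0.04 e of charge at the transition state, and partner A has taken up 0.04 e of charge at the transition state. The frontier orbitals of the separate partners stand beside that charge: the gap from the HOMO of partner B to the LUMO of partner A at B3LYP-D3(BJ)/def2-SVP, 4.7 eV, is smaller than the gap from the HOMO of partner A to the LUMO of partner B at B3LYP-D3(BJ)/def2-SVP, 7.7 eV.

For the energies, unless something else is named, an energy here is an electronic energy at ωB97M-V/def2-TZVP on geometries from B3LYP-D3(BJ)/def2-SVP in the gas phase, and a barrier is counted from the separated molecules. How high is the barrier? The calculation arrives at a barrier of -3.0 kcal/mol above the separated molecules, in electronic energy at ωB97M-V/def2-TZVP//B3LYP-D3(BJ)/def2-SVP in the gas phase. Beside it stands a barrier of 8.1 kcal/mol above the complex of the two partners, in electronic energy at ωB97M-V/def2-TZVP//B3LYP-D3(BJ)/def2-SVP in the gas phase. The separated molecules first bind to a complex that lies 11.1 kcal/mol below them; the saddle point lies above that complex and below the separated molecules: hence the minus sign.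

What does it cost to bend each partner into shape? The electronic distortion energy of partner A at B3LYP-D3(BJ)/def2-SVP in the gas phase, 17.0 kcal/mol, is larger than that of partner B, 9.6 kcal/mol. Opposite those costs stands an electronic interaction energy of -31.6 kcal/mol between the two distorted partners at the transition state at B3LYP-D3(BJ)/def2-SVP in the gas phase.

Where does the step end? It ends with a reaction energy between the separate, relaxed molecules of the two sides, in electronic energy at ωB97M-V/def2-TZVP//B3LYP-D3(BJ)/def2-SVP in the gas phase that comes to -45.7 kcal/mol.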